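`CS[C:1]([CH2:8][CH2:4][CH:9]=[CH2:5])=[CH2:6]`

Look at the bond to be made, C5-C6, and the bond to be broken, C4-C8, in this reaction: `CS[C:1]([CH2:8][CH2:4][CH:9]=[CH2:5])=[CH2:6]>>CS[C:1](=[CH2:8])[CH2:6][CH2:5][CH:9]=[CH2:4]`. The step drawn here, read from left to right, is a Cope rearrangement.

What is the molecule on the left? Walk along the labels and you trace an open chain of six carbons: C6, C1, C8, C4, C9, C5. Each end of that chain carries a double bond, C1-C6 at one end and C5-C9 at the other. The two middle carbons, C8 and C4, are methylene groups joined by a single bond, and C5 and C6 are the terminal methylene carbons.

What happens to these atoms? C5-C6 forms, a new bond between the two ends of the chain. C4-C8 breaks, and the chain comes apart at its middle. C1-C6 drops to a single bond, and so does C5-C9. C8-C1 rises to a double bond, and so does C9-C4. Count them: one bond forms, one breaks, and four bonds change their order.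

What does the step carry at the reacting atoms? C1 bears a methylthio group: the sulfur sits directly on C1, and a methyl group sits on that sulfur. C1 has no hydrogen. C9 bears one hydrogen and no other group. C4, C5, C6 and C8 each bear two hydrogens and no substituent. You can read the chain as two three-carbon units, C6, C1, C8 and C5, C9, C4. The carbon with the sulfur is the middle atom of the first unit, bonded to C6, an end of the new bond, and to C8, an end of the bond that breaks. C9 holds the same place in the second unit, with C5 and C4 as its neighbours.

What do you get on the right? C8 is now a terminal methylene carbon, double-bonded to C1, and C4 is a terminal methylene carbon, double-bonded to C9. C6 and C5 are the middle pair of the new chain, and the methylthio group stays on C1. Strip off the labels and the product `C=CCCC(=C)SC` has the same constitution as the reactant `C=CCCC(=C)SC`: the carbons have swapped roles.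

And at the saddle point? There the six atoms C1, C6, C5, C9, C4 and C8 form a ring, and that ring is a chair.

At B3LYP-D3(BJ)/def2-SVP in the gas phase: electronic energies, counted from the minimum at the reactant end of the path; a bond's progress is the share made of its change in Wiberg bond order between the path's two ends. 30.4 kcal/mol up to the saddle point, -1.5 kcal/mol from end to end of the path. The saddle point has C5-C6 at 1.85 Å (bond order 0.63) and C4-C8 at 1.82 Å (bond order 0.65). On the mean the two forming and breaking bonds have come 49% of their way at the saddle point; the 509 steps of its class computed alike show a median of 49%, eight of ten between 47% and 53%: this step lies inside that span. Up to a reaction energy of -2.0 kcal/mol, their median, these steps make up the half with the lower reaction energies, with saddle points at a median of 48%; the other half at 50%: in this class the bonds have come less far at the saddle points of the steps with the lower reaction energies; this step is of the half with the higher reaction energies. Three classes, computed alike and ordered by their median reaction energies, each with that median and, behind it, the median of how far the bonds have come at its saddle points: 405 steps of the kind a 1,3-dipolar cycloaddition of a sulfine (a thiocarbonyl oxide) to an alkyne: -57.5 kcal/mol, 30%; 37 steps of the kind a transfer of two hydrogens from formic acid to an imine, drawn as one step: -17.3 kcal/mol, 50%; this step's own class, 509 steps: -2.0 kcal/mol, 49%. Eight of ten or more of the steps of this step's class keep within 4 points of its median; allow for as much on a next step of the class; less far the lower that next step's reaction energy. At the more reliable ωB97M-V/def2-TZVP the median reaction energy for the 1,3-dipolar cycloaddition of a sulfine to an alkyne would be about -50 kcal/mol in place of -57.5 kcal/mol.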